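At the reactant end of the path stand the two partners, `C#[N+][CH2-]` and `COCC1=CCCCC1`, and the whole step is drawn as `[CH:6]#[N+:3][CH2-:7].COC[C:9]1=[CH:5]CCCC1>>COC[C@@:9]12CCCC[C@@H:5]1[CH:6]=[N:3][CH2:7]2`. As drawn, from left to right, this step is a 1,3-dipolar cycloaddition of a nitrile ylide to an alkene. The nitrile ylide is a chain of three heavy atoms: C6 carries one hydrogen and is triply bonded to N3, N3 bears the formal positive charge, and C7, the methylene end, bears the formal negative charge. The alkene holds its double bond in a six-membered ring. That double bond joins C5 and C9. C5 carries one hydrogen, and C9 carries the methoxymethyl group. The remaining ring atoms are methylene groups.

Two bonds form as drawn: C6-C5 forms between the ylide carbon C6 and the ring carbon C5, and C7-C9 forms between the methylene end and the carbon bearing the side chain. C5-C9 drops to a single bond. The product as drawn holds a new five-membered ring, fused to the six-membered ring, with a carbon-nitrogen double bond in it. In the product C6 is doubly bonded to N3, N3 carries no formal charge, and C9 has four carbon neighbours. Open at this stage are the height of the path, the place of its transition state and the timing of the two new bonds.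

Throughout, the level is B3LYP-D3(BJ)/def2-SVP in the gas phase, the energies are given in electronic energy and a barrier is counted from the complex of the two partners, unless something else is named. Bond orders are Wiberg bond orders in the IAO basis and charges are IAO charges. The atoms to watch along the path are C6 and C5, and C7 and C9: 24% of the way along the stretch of the path in which the bonds change, the electronic energy at B3LYP-D3(BJ)/def2-SVP in the gas phase lies 12.7 kcal/mol above the complex of the two partners; C6-C5 measures 2.47 Å (bond order 0.18), C7-C9 measures 2.52 Å (0.16).

Where on this stretch does the transition state lie? The transition state lies at 33% of the stretch of the path in which the bonds change. How high does the path stand there? The calculation gives a barrier of 13.7 kcal/mol above the complex of the two partners, in electronic energy at B3LYP-D3(BJ)/def2-SVP in the gas phase. Beside it stands a barrier of 15.6 kcal/mol above the complex of the two partners, in electronic energy at ωB97M-V/def2-TZVP//B3LYP-D3(BJ)/def2-SVP in the gas phase. How far have the forming bonds come there? Early or late is judged here by the bond orders: on average the two forming bonds have come 27% of their way at the transition state (early under 40%, late over 60%), which makes it early; the place on the way, in per cent of the stretch, is a second measure. Which of the two has come further? At the transition state, C6-C5 and C7-C9 are about equally far along. Do they change together along the path, or one after the other? Along the path C6-C5 and C7-C9 change together. The path runs in one stage.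

The same pair of bonds, C6-C5 and C7-C9, is the thing to read at the next point: 99% of the way along the stretch of the path in which the bonds change, the electronic energy at B3LYP-D3(BJ)/def2-SVP in the gas phase lies 44.0 kcal/mol below the complex of the two partners; C6-C5 measures 1.65 Å (bond order 0.94), C7-C9 measures 1.73 Å (0.91). The point at 99% of that stretch is not the path's end: its energy stands 19.2 kcal/mol above the minimum at the product end of the path. The calculation finds a reaction energy of -63.2 kcal/mol between the minima at the two ends of the path, in electronic energy at B3LYP-D3(BJ)/def2-SVP in the gas phase. On the same geometries the more reliable ωB97M-V/def2-TZVP gives this step a reaction energy of -70.7 kcal/mol.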